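I start with what hangs on each reacting atom. The alkene `[CH:3]1=[C:7](c2cccnc2)CCC1` is a five-membered carbon ring with one double bond, and a pyridine ring is attached to one end of that double bond. C7 is that end: it carries the pyridine ring and a ring methylene, and it has no hydrogen. C3, the other end, carries one hydrogen and a ring methylene. The other partner, `[CH:5]#[N+:6][S-:4]`, is a chain of three atoms: C5 with one hydrogen, N6 in the middle with a formal plus charge, and S4 at the other end with a formal minus charge. C5 carries nothing beyond its hydrogen.

The reaction is `[CH:5]#[N+:6][S-:4].c1cncc([C:7]2=[CH:3]CCC2)c1>>c1cncc([C@@:7]23CCC[C@@H:3]2[CH:5]=[N:6][S:4]3)c1`.

As drawn, from left to right, this step is a 1,3-dipolar cycloaddition of a nitrile sulfide to an alkene.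

Two bonds form, C5-C3 and S4-C7. The carbon end of the three-atom partner goes onto the alkene carbon with the hydrogen, and the sulfur goes onto the carbon with the pyridine ring. C3-C7 drops to a single bond. C5-N6 is drawn triple on the left and double on the right. The drawn product holds a new five-membered ring of sulfur, nitrogen and three carbons, sharing an edge with the old carbon ring. The pyridine ring stays on C7, which is now bonded to S4.

To put numbers on this, the level is B3LYP-D3(BJ)/def2-SVP in the gas phase and the energies are given in electronic energy, unless something else is named; a barrier is counted from the complex of the two partners. For the bonds, charges are IAO charges and bond orders are Wiberg bond orders in the IAO basis.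

Where on the path does the transition state lie? The transition state comes at 22% of the stretch of the path in which the bonds change, and judged by how far the bond changes have come, the transition state is early. Now look at C5-C3 and S4-C7: at 22% of the stretch of the path in which the bonds change the electronic energy at B3LYP-D3(BJ)/def2-SVP in the gas phase is 10.8 kcal/mol above the complex of the two partners, with C5-C3 at 2.17 Å (bond order 0.30), S4-C7 at 3.06 Å (0.16). The step carries a barrier in electronic energy above the complex of the two partners at B3LYP-D3(BJ)/def2-SVP in the gas phase that comes to 10.8 kcal/mol. Beside it stands a barrier in electronic energy above the complex of the two partners at ωB97M-V/def2-TZVP//B3LYP-D3(BJ)/def2-SVP in the gas phase that comes to 15.7 kcal/mol.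

Do the two new bonds change together, or one after the other? Along the path C5-C3 changes before S4-C7. Bond by bond, C5-C3 is half changed at 31% of the stretch of the path in which the bonds change, and S4-C7 is half changed at 52% of that stretch. The path has a single stage.

Now back to S4-C7 and C5-C3: at 74% of the stretch of the path in which the bonds change the electronic energy at B3LYP-D3(BJ)/def2-SVP in the gas phase is 16.1 kcal/mol below the complex of the two partners, with C5-C3 at 1.54 Å (bond order 0.95), S4-C7 at 2.49 Å (0.62).

The point at 74% of that stretch is not the path's end: its energy stands 19.1 kcal/mol above the minimum at the product end of the path. The calculation finds a -35.2 kcal/mol reaction energy in electronic energy between the minima at the two ends of the path at B3LYP-D3(BJ)/def2-SVP in the gas phase. On the same geometries the more reliable ωB97M-V/def2-TZVP gives this step a reaction energy of -43.8 kcal/mol.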